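Start with what sits on the reacting atoms in `C[N-:4][N+:9]#[C:6]C(F)(F)F.CC(C)[C:7](C)=[CH2:3]>>CC(C)[C@@:7]1(C)[C:6](C(F)(F)F)=[N:9][N:4](C)[CH2:3]1`. N4 carries a methyl group and the formal negative charge. N9 carries the formal positive charge and is triple-bonded to C6, and C6 carries the trifluoromethyl group. On the alkene, C3 is a bare methylene end, and C7 carries a methyl and an isopropyl group.

As drawn, from left to right, this step is a 1,3-dipolar cycloaddition of a nitrile imine to an alkene.

The new bonds are C6-C7 and N4-C3, C7-C3 drops to a single bond, and C6-N9 drops to a double bond. The product ring has five atoms: C7, C6, N9, N4 and C3.

The forecaster reasoned that the nitrile imine should be an eager partner for an alkyl-substituted alkene because the trifluoromethyl group would pull density out of the dipole. The forecaster expected a low intrinsic barrier because the linear system would gain much by bending into a ring. The forecaster expected the approach of C6 to the substituted carbon C7 to push the barrier back up. For the reaction energy, the forecaster reasoned that trading two pi bonds for two sigma bonds should run strongly downhill. The forecaster expected the new quaternary centre at C7 and eclipsing in the ring to give some of that back.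

Now for the numbers: energies are given in electronic energy at ωB97M-V/def2-TZVP//B3LYP-D3(BJ)/def2-SVP in the gas phase and a barrier is counted from the separated molecules, unless something else is named. The saddle point stands at a barrier of 8.0 kcal/mol at ωB97M-V/def2-TZVP//B3LYP-D3(BJ)/def2-SVP in the gas phase, in electronic energy, above the separated molecules. The blind forecast of 16.0 kcal/mol for the barrier in electronic energy above the separated molecules at ωB97M-V/def2-TZVP//B3LYP-D3(BJ)/def2-SVP in the gas phase was 8.0 kcal/mol too high.

The same saddle point carries other numbers, depending on the kind of energy. Next comes zero-point energy: the barrier, counted from the separated molecules, rises by 1.1 kcal/mol when electronic energy with zero-point energy takes the place of electronic energy at B3LYP-D3(BJ)/def2-SVP in the gas phase. For enthalpy, the barrier, counted from the separated molecules, moves by 0.5 kcal/mol when enthalpy takes the place of electronic energy at B3LYP-D3(BJ)/def2-SVP in the gas phase: the two values count as about the same.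

The quantity that a rate depends on is the climb from the starting molecules to the saddle point once thermal motion and disorder are counted. On that scale the step needs a barrier of 23.9 kcal/mol at ωB97M-V/def2-TZVP//B3LYP-D3(BJ)/def2-SVP in the gas phase, in free energy (harmonic, 1 atm), above the separated molecules. Handling the low modes the Grimme way leaves a barrier of 23.6 kcal/mol at ωB97M-V/def2-TZVP//B3LYP-D3(BJ)/def2-SVP in the gas phase, in free energy (low modes after Grimme, 1 atm), above the separated molecules. Changing the standard state gives a barrier of 22.0 kcal/mol at ωB97M-V/def2-TZVP//B3LYP-D3(BJ)/def2-SVP in the gas phase, in free energy (harmonic, 1 M), above the separated molecules. With both changes the figure is a barrier of 21.8 kcal/mol at ωB97M-V/def2-TZVP//B3LYP-D3(BJ)/def2-SVP in the gas phase, in free energy (low modes after Grimme, 1 M), above the separated molecules.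

Then there is the question of where the count starts. The two partners can sit together in a complex, and from that minimum the calculation has a barrier of 12.0 kcal/mol at ωB97M-V/def2-TZVP//B3LYP-D3(BJ)/def2-SVP in the gas phase, in electronic energy, above the complex of the two partners. The same complex, used as the zero for free energy, gives a barrier of 15.8 kcal/mol at ωB97M-V/def2-TZVP//B3LYP-D3(BJ)/def2-SVP in the gas phase, in free energy (harmonic, 1 atm), above the complex of the two partners. Counted from the complex of the two partners the barrier in electronic energy at B3LYP-D3(BJ)/def2-SVP in the gas phase is 6.7 kcal/mol higher than counted from the separated molecules. Keep basis-set superposition in mind: with a double-zeta basis, partners that sit close use each other's basis functions, so the complex and the saddle point both come out a few kcal/mol too low relative to the separated molecules.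

That leaves where the step leads. The path ends with a reaction energy of -69.0 kcal/mol at ωB97M-V/def2-TZVP//B3LYP-D3(BJ)/def2-SVP in the gas phase, in electronic energy, between the minima at the two ends of the path. The geometry level shows a reaction energy of -63.1 kcal/mol at B3LYP-D3(BJ)/def2-SVP in the gas phase, in electronic energy, between the minima at the two ends of the path. The free molecules show a reaction energy of -73.0 kcal/mol at ωB97M-V/def2-TZVP//B3LYP-D3(BJ)/def2-SVP in the gas phase, in electronic energy, between the separate, relaxed molecules of the two sides. The blind forecast of -48.0 kcal/mol for the reaction energy in electronic energy between the separate, relaxed molecules of the two sides at ωB97M-V/def2-TZVP//B3LYP-D3(BJ)/def2-SVP in the gas phase was 25.0 kcal/mol too high.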